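What becomes of the atoms and bonds in the step `c1cc([C:10]([CH:1]=[C:8]=[O:9])=[O:2])ccn1.C[C:6]#[CH:7]>>C[c:6]1[c:8](=[O:9])[cH:1][c:10](-c2ccncc2)[o:2][cH:7]1`? In `[O:9]=[C:8]=[CH:1][C:10](=[O:2])c1ccncc1`, C1 carries one hydrogen and stands between two carbons: C8, the central carbon of the ketene unit, bound to O9, and C10, the ketone carbon, bound to O2 and to a pyridyl ring through the ring carbon opposite the nitrogen. In `[CH:7]#[C:6]C`, the alkyne carbon C7 bears a hydrogen and the alkyne carbon C6 bears a methyl group. The product is `C[c:6]1[cH:7][o:2][c:10](-c2ccncc2)[cH:1][c:8]1=[O:9]`. As drawn, from left to right, this step is a [4+2] cycloaddition of an alpha-oxoketene with an alkyne to a 4H-pyran-4-one. Two bonds form: O2-C7 joins the ketone oxygen to the hydrogen-bearing alkyne carbon, and C8-C6 joins the central ketene carbon to the methyl-bearing alkyne carbon. The new ring of six atoms runs O2, C7, C6, C8, C1, C10. O2-C10 drops to a single bond, and C10-C1 rises to a double bond. C1-C8 drops to a single bond. C7-C6, a triple bond in the alkyne, is a double bond in the product ring. The methyl group on C6 stands next to C8, the ring carbon bearing O9, and the pyridyl ring on C10 stands next to O2. Reaction energies are differences between the separate, relaxed molecules of the two sides; all energies are electronic energies in the gas phase; both levels are run on one set of geometries, from B3LYP-D3(BJ)/def2-SVP. For this step the calculation gives a reaction energy of -63.1 kcal/mol at B3LYP-D3(BJ)/def2-SVP and of -55.3 kcal/mol at B3LYP-D3(BJ)/def2-TZVP, a shift of +7.8 kcal/mol. Over 277 counted steps of this class, the same change of level shifts the reaction energy by +7.7 kcal/mol in the median, by +7.0 kcal/mol to +8.8 kcal/mol in eight of ten; among those counted, this step lies inside that span. With a further step of this class in hand, its reaction energy at B3LYP-D3(BJ)/def2-SVP plus 7.7 kcal/mol stands for the one at B3LYP-D3(BJ)/def2-TZVP; 1.1 kcal/mol is the margin (how far that span reaches from its median); such a margin covers the move from one level to the other and says nothing of the error left at the second. For this step the rule yields -63.1 kcal/mol plus 7.7 kcal/mol, that is -55.4 kcal/mol, where B3LYP-D3(BJ)/def2-TZVP gives -55.3 kcal/mol, a gap of 0.1 kcal/mol, inside the margin.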